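What sits on the reacting atoms of `CC(C)C[SiH2:8][C:3](C)=[O:1]>>CC(C)C[SiH2:8][O:1][C:3]C`? Si8 carries two hydrogens and an isobutyl group, joined through its methylene carbon, and its fourth bond goes to C3. C3 carries a methyl group and a double bond to O1. O1 has C3 as its one neighbour.

As drawn, from left to right, this step is a 1,2-shift of silicon from carbon to oxygen in an acylsilane.

What kind of molecule is the reactant? `C[C:3](=[O:1])[SiH2:8]CC(C)C` is a ketone in which the carbonyl carbon C3 has silicon on one side and methyl on the other. The isobutyl chain runs from the methylene carbon to a carbon with two methyl groups and one hydrogen. Neither this chain nor the methyl group on C3 carries a reaction label. The molecule holds no ring, and no atom carries a formal charge.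

Which atoms take part, and which bonds change between them? Three atoms are labelled as reacting: Si8, C3 and O1. The Si8-O1 bond forms. The Si8-C3 bond breaks. The C3-O1 bond drops to a single bond. As drawn, one bond forms and one breaks, and the third bond stays in place with a new order.

What is new in the product? In `C[C:3][O:1][SiH2:8]CC(C)C`, O1 bears two single bonds, one to Si8 and one to C3. C3 bears the methyl group and O1, and nothing else: as drawn, it is a carbene carbon with two bonds. Si8 has O1 where it had C3.

Counted from the reactant at its lowest located minimum: electronic energies, gas phase, geometries from B3LYP-D3(BJ)/def2-SVP throughout.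

This step's barrier is 37.1 kcal/mol at B3LYP-D3(BJ)/def2-SVP and 33.9 kcal/mol at B3LYP-D3(BJ)/def2-TZVP: it moves by -3.2 kcal/mol.

Among the 43 steps of its class computed alike the median move is -3.6 kcal/mol; between -3.9 kcal/mol and -3.2 kcal/mol lie eight of ten: this step lies at the upper edge of that span.

The barrier at B3LYP-D3(BJ)/def2-SVP with the class's median added came within 0.4 kcal/mol of the barrier at B3LYP-D3(BJ)/def2-TZVP in eight of ten or more of these steps: allow for as much on a next step of the class.

On this step itself 37.1 kcal/mol with the median added gives 33.5 kcal/mol, 0.4 kcal/mol from the 33.9 kcal/mol at B3LYP-D3(BJ)/def2-TZVP: within that allowance; with nothing added the two barriers lie 3.2 kcal/mol apart; this step is itself among the 43 steps counted.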